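`CC1(CC#N)C[C:2](=[O+:6][O-:1])C1`

Keep two bonds in view, C2-O1 and C2-O6, as you read this reaction: `CC1(CC#N)C[C:2](=[O+:6][O-:1])C1>>CC1(CC#N)C[C:2]2(C1)[O:6][O:1]2`. As drawn, from left to right, this step is a closure of a carbonyl oxide to a dioxirane. What has to be made, and what has to be broken? C2-O1 forms, and C2-O6 drops to a single bond; no bond in the drawing breaks outright. What do you find at the reacting atoms? C2 is a member of a four-membered carbon ring, flanked by two methylene carbons, and it carries the double bond to O6. O6 bears the formal positive charge and is joined to O1, a terminal oxygen with the formal negative charge. Across the ring from C2 stands a quaternary carbon with a methyl group and a cyanomethyl group. And the product? `CC1(CC#N)C[C:2]2(C1)[O:6][O:1]2` has a new three-membered ring of C2, O6 and O1; C2 is now a spiro atom that bears both oxygens, and the molecule carries no formal charges. In the steps of this class one molecule passes through the saddle point; either barrier is a height above the reactant at its lowest located minimum; energies, harmonic frequencies and geometries are from B3LYP-D3(BJ)/def2-SVP, gas phase. The zero-point energy is the vibrational energy left at absolute zero; the saddle point's share less the starting point's is added to the electronic barrier. A barrier of 18.9 kcal/mol with zero-point energy stands beside this step's electronic barrier of 19.8 kcal/mol: the correction is -0.9 kcal/mol. The class is counted over 32 steps: their median correction is -0.9 kcal/mol, and four in five of them fall between -1.4 kcal/mol and -0.7 kcal/mol; the step told here lies inside that range. Taking 0.9 kcal/mol off the electronic barrier of each of these steps gave the one with zero-point energy to within 0.5 kcal/mol in at least four cases in five: the margin to keep. Here: 19.8 kcal/mol less 0.9 kcal/mol leaves 18.9 kcal/mol, against 18.9 kcal/mol computed: 0.0 kcal/mol apart, inside the margin.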